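A: How high is the barrier for this motion?

B: Start from the drawing. `OCc1cc(Cl)[c:7]([N:4]2[CH2:5][C@@H:8]([CH3:10])[N:1]([c:3]3nc4c(N(Cc5ccccc5)Cc5ccccc5)cc(C(F)(F)F)cc4[nH]3)[CH2:9][CH2:6]2)[n:2]c1`

A: What folds here?

B: The piperazine, C5-C8-N1-C9-C6-N4. C5, C6 and C9 are plain methylene carbons, and the groups sit on the other ring atoms.

A: What does N4 carry?

B: A pyridine ring, attached through C7. Beside C7 in that ring lie N2 and a carbon bearing chlorine, and a hydroxymethyl group sits opposite C7.

A: And N1?

B: A benzimidazole, attached through C3, the carbon between its ring nitrogens. The fused benzene ring bears a dibenzylamino group and a trifluoromethyl group. Next to N1, C8 bears the methyl group C10.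

A: Which motion are we following?

B: The step is a piperazine ring leaving its chair. The step stops short of the other chair, which was not computed.

A: The drawing leaves the ring's shape open. How do C10 and C3 stand at the start?

B: C10 on C8 is equatorial and C3 on N1 is axial in the starting chair.

A: What shape does the ring take at each end?

B: The ring starts as a chair and ends as a twist-boat.

A: What happens at N4, where the pyridine ring is attached?

B: The sum of the three bond angles at N4 moves from about 345° through 358° at the top of the barrier to about 345°.

A: And at N1, beside the methyl-bearing C8?

B: At the top of the barrier the sum of the three bond angles at N1 comes to 342°; it is about 340° in the chair and about 345° in the twist-boat.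

A: How far does the pyridine ring turn about N4-C7?

B: The tilt about N4-C7, counted from flat, is about 25° at the top of the barrier.

A: Now the energies. How are they counted?

B: Energies are electronic, for the gas phase, and a barrier counts from the starting minimum. Behind the numbers is a neural network potential, OrbMol v2, built to match ωB97M-V/def2-TZVPD; only one starting conformer was followed.

A: Back to my opening question, then. How high is it?

B: The calculation gives a barrier of 7.4 kcal/mol.

A: Where does the step finish?

B: The step ends 3.0 kcal/mol above where it began.

A: And how high is the climb from the twist-boat?

B: We find a return barrier of 4.4 kcal/mol.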